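`C[C:5](C)=[N+:6]=[N-:2].CC[CH:4]=[C:7](C)C>>CC[CH:4]1[C:5](C)(C)[N:6]=[N:2][C:7]1(C)C`

`C[C:5](C)=[N+:6]=[N-:2].COC[CH:4]=[C:7](C)C>>COC[CH:4]1[C:5](C)(C)[N:6]=[N:2][C:7]1(C)C`

The two reactions drawn here belong to one class: read from left to right, each is a 1,3-dipolar cycloaddition of a diazo compound to an alkene.

A single group separates the two structures: the substituent on C4 is ethyl in the ethyl member and methoxymethyl in the methoxymethyl member. The diazo compound is the same molecule in both reactions: C5 carries two methyl groups and is joined through N6 to the terminal nitrogen N2. The alkene has its double bond between C4 and C7; C7 carries two methyl groups, and C4 carries one hydrogen and the varied group. In both members two new bonds form, C5-C4 and N2-C7. No bond breaks as drawn; C5-N6 drops to a single bond, and C4-C7 drops to a single bond. The varied group stands directly on C4, an atom that gains a bond. Its attached atom is a methylene carbon in each member, and the two groups part at the next position, where the ethyl member has a methyl carbon and the methoxymethyl member an ether oxygen bearing a methyl group. Each product is a ring of five atoms, C4, C5, N6, N2 and C7, with a double bond between N6 and N2, two methyl groups on C5, two on C7, and the varied group on C4.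

No lower barrier is named where the two lie within 1.0 kcal/mol; each structure is the one optimised in the gas phase, with the solvent model added by a single-point calculation; all barriers here are electronic energies from one level, B3LYP-D3(BJ)/def2-SVP; the two barriers have the same kind of zero: the separated molecules.

The ethyl member comes to a barrier of 11.8 kcal/mol in the gas phase, the methoxymethyl member to one of 9.7 kcal/mol: the methoxymethyl member has the lower barrier, by 2.1 kcal/mol.

In a conductor-like polarizable continuum model of toluene the barrier is 12.3 kcal/mol for the ethyl member and 10.9 kcal/mol for the methoxymethyl member; between the two lies a gap of 1.4 kcal/mol, the methoxymethyl member being the lower.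

With the change of medium the ethyl member's barrier moves by +0.5 kcal/mol and the methoxymethyl member's by +1.2 kcal/mol; taken as the methoxymethyl member's barrier less the ethyl member's, the gap is -2.1 kcal/mol in the gas phase and -1.4 kcal/mol in the conductor-like model of toluene, a move of 0.7 kcal/mol.

Taking the counted pairs of the class together, 143 pairs of 163 reactions, a barrier's move has a median size of 0.5 kcal/mol, a gap's move one of 0.3 kcal/mol, and eight of ten gaps move by no more than 0.6 kcal/mol; where the gap is called in the gas phase, in 119 pairs, the order holds in the conductor-like model of toluene in 118, turns in none and is too close to call in 1; this pair is among those counted.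

With a further pair of the class in view, carry the gap over from the gas phase to the conductor-like model of toluene unchanged and allow 0.6 kcal/mol, which covers eight cases of ten; a single barrier moves further, though by less than twice as much: 0.5 kcal/mol in the median against 0.3 kcal/mol; what is counted is what the change of medium does to a pair's gap, not the error of the continuum model.

This pair's gap moves by 0.7 kcal/mol, beyond the allowance of 0.6 kcal/mol; the methoxymethyl member has the lower barrier in the gas phase and in the conductor-like model of toluene alike: the order holds.

How often such an estimate holds was counted on some computed cases of the class; for further cases it may hold less often.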